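`C[S@@:3](=[O:6])[CH2:4][CH2:5]C=O>>C[S:3][OH:6].O=C[CH:5]=[CH2:4]`

`C[S@:3](=[O:6])[CH2:4][CH2:5]C(F)(F)C(F)(F)F>>C[S:3][OH:6].FC(F)(F)C(F)(F)[CH:5]=[CH2:4]`

One class holds both reactions shown: taken from left to right as drawn, either one is a sulfoxide syn elimination.

Apart from the configuration drawn at sulfur, which does not affect the energies, the single change between the two structures is the group on C5: a formyl group in the formyl member, a pentafluoroethyl group in the pentafluoroethyl member. On the left-hand side of each reaction stands one molecule, a sulfoxide whose sulfur S3 carries a methyl group, the oxygen O6 and C4, with C5 next along the chain and H5 on C5. The right-hand side holds two molecules. One is the small molecule in which the methyl group, S3, O6 and H5 stand in a row. The other is an alkene made of C4, C5 and the changed group. Both reactions make and break the same bonds. H5-O6 forms. H5-C5 breaks, and C4-S3 breaks. C5-C4 rises to a double bond. The sulfur-oxygen bond is drawn double on the left-hand side and single on the right-hand side. The changed group sits directly on C5, an atom whose bonds change, and it stays there on both sides: on the left-hand side C5 is a carbon holding H5 and joined to C4, and on the right-hand side C5 is one end of the new double bond.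

The four numbers rest on the structures optimised in the gas phase; reaction energies are ranked with their signs, the more negative being the lower, and not ranked at 1.0 kcal/mol or less apart; neither the kind of energy nor the level changes: each number is an electronic reaction energy at B3LYP-D3(BJ)/def2-SVP; for both members the reaction energy is taken between the separate, relaxed molecules of the two sides, right-hand side less left-hand side.

In the gas phase the formyl member shows a reaction energy of 11.4 kcal/mol, the pentafluoroethyl member one of 14.8 kcal/mol: the formyl member is lower in reaction energy by 3.4 kcal/mol.

Taken in a conductor-like polarizable continuum model of toluene, the reaction energy is 11.1 kcal/mol in the formyl member's case and 15.6 kcal/mol in the pentafluoroethyl member's: a difference of 4.5 kcal/mol, and the formyl member lies lower.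

The difference, the pentafluoroethyl member's reaction energy less the formyl member's, is itself a reaction energy: that of a formal exchange, the pentafluoroethyl member's reaction run forwards and the formyl member's run backwards.

From the gas phase to the conductor-like model of toluene, -0.3 kcal/mol is the shift of the formyl member's reaction energy and +0.8 kcal/mol that of the pentafluoroethyl member's; the difference was +3.4 kcal/mol and becomes +4.5 kcal/mol: a change of 1.1 kcal/mol.

For 74 pairs from 69 reactions of the class, 0.5 kcal/mol is the median size of a difference's change, 0.3 kcal/mol that of a reaction energy's shift; in eight pairs out of ten the change is 0.9 kcal/mol or less; a lower member can be named in the gas phase in 47 pairs: in the conductor-like model of toluene the same member is lower in 44, the other in none, and the call is too close in 3; that count includes this pair.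

In the case of one more pair from this class, estimate the difference in the conductor-like model of toluene by the one in the gas phase; eight times out of ten the two lie within 0.9 kcal/mol; the lower member stays the lower in 44 of 47 pairs that can be ranked; for a single reaction energy the median shift, 0.3 kcal/mol, is not above the 0.5 kcal/mol by which a difference changes; what is measured is the change of medium, not the error of the continuum model.

Held against that rule, this pair's difference changes by 1.1 kcal/mol, outside the rule's 0.9 kcal/mol; the formyl member stays the lower member, in the gas phase and in the conductor-like model of toluene.

How often such an estimate holds was counted on some computed cases of the class; for further cases it may hold less often.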